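`CO[C:2]([O:4][C@H:8](c1ccc(C#N)cc1)[CH:3]=[CH2:6])=[CH2:7]`

How much does the barrier of this step differ from one level of theory to the next?

Look at the ring in which the bonds change: at the saddle point, C7, C2, O4, C8, C3 and C6 form a ring of six atoms, a chair. The reaction as drawn is `CO[C:2]([O:4][C@H:8](c1ccc(C#N)cc1)[CH:3]=[CH2:6])=[CH2:7]>>CO[C:2](=[O:4])[CH2:7][CH2:6]/[CH:3]=[CH:8]/c1ccc(C#N)cc1`. The step drawn here, read from left to right, is a Claisen-type [3,3]-sigmatropic rearrangement of an allyl vinyl or allyl aryl ether, sulfide or amine.

Compare the two sides atom by atom. C7-C6 forms and O4-C8 breaks. C2-O4 rises to a double bond, and so does C8-C3. C7-C2 drops to a single bond, and so does C3-C6. The methoxy group stays on C2, and the ring bearing the cyano group stays on C8.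

The saddle point and the minima on both sides were optimised at B3LYP-D3(BJ)/def2-SVP, and every other level is a single point on those geometries. How high is the barrier at the geometry's own level? How far from that value does each other level put it?

Unless something else is named, an energy here is an electronic energy at B3LYP-D3(BJ)/def2-SVP in the gas phase and a barrier is counted from the reactant at its lowest located minimum. We go through the other levels in turn: the three whose names begin as the geometry's level does, then the remaining two.

Take the opening one of the three: with B3LYP-D3(BJ)/def2-SVP as the reference, B3LYP/6-31G(d)//B3LYP-D3(BJ)/def2-SVP gives a barrier, counted from the reactant at its lowest located minimum, that is 1.3 kcal/mol lower, in electronic energy in the gas phase. The next one is a different case: with B3LYP-D3(BJ)/def2-SVP as the reference, B3LYP/def2-SVP//B3LYP-D3(BJ)/def2-SVP moves the barrier, counted from the reactant at its lowest located minimum, by no more than 0.8 kcal/mol, in electronic energy in the gas phase: the two values count as about the same. The third of the group brings another basis set: with B3LYP-D3(BJ)/def2-SVP as the reference, B3LYP-D3(BJ)/def2-TZVP//B3LYP-D3(BJ)/def2-SVP gives a barrier, counted from the reactant at its lowest located minimum, that is 2.0 kcal/mol lower, in electronic energy in the gas phase.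

Now the two levels with other names. With B3LYP-D3(BJ)/def2-SVP as the reference, M06-2X/6-31G(d)//B3LYP-D3(BJ)/def2-SVP gives a barrier, counted from the reactant at its lowest located minimum, that is 5.8 kcal/mol higher, in electronic energy in the gas phase. The remaining name completes the round: with B3LYP-D3(BJ)/def2-SVP as the reference, ωB97X-D/6-311+G(d,p)//B3LYP-D3(BJ)/def2-SVP gives a barrier, counted from the reactant at its lowest located minimum, that is 4.2 kcal/mol higher, in electronic energy in the gas phase.

What are the barriers themselves? They come with the geometry's own level in front and the others in the order just used. The barrier in electronic energy above the reactant at its lowest located minimum in the gas phase, always with the saddle point and the minima on both sides as optimised at B3LYP-D3(BJ)/def2-SVP, comes to 17.8 kcal/mol at B3LYP-D3(BJ)/def2-SVP, 16.5 kcal/mol at B3LYP/6-31G(d), 18.6 kcal/mol at B3LYP/def2-SVP, 15.8 kcal/mol at B3LYP-D3(BJ)/def2-TZVP, 23.6 kcal/mol at M06-2X/6-31G(d) and 22.0 kcal/mol at ωB97X-D/6-311+G(d,p).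

Now the reaction energies, taken in that same order. The reaction as drawn has a -39.5 kcal/mol reaction energy between the reactant and the product, each at its lowest located minimum, in electronic energy at B3LYP-D3(BJ)/def2-SVP in the gas phase. Next comes a -43.7 kcal/mol reaction energy between the reactant and the product, each at its lowest located minimum, in electronic energy at B3LYP/6-31G(d)//B3LYP-D3(BJ)/def2-SVP in the gas phase. After that stands a -42.2 kcal/mol reaction energy between the reactant and the product, each at its lowest located minimum, in electronic energy at B3LYP/def2-SVP//B3LYP-D3(BJ)/def2-SVP in the gas phase. The third of the group brings a -39.7 kcal/mol reaction energy between the reactant and the product, each at its lowest located minimum, in electronic energy at B3LYP-D3(BJ)/def2-TZVP//B3LYP-D3(BJ)/def2-SVP in the gas phase. The two other names carry a -38.8 kcal/mol reaction energy between the reactant and the product, each at its lowest located minimum, in electronic energy at M06-2X/6-31G(d)//B3LYP-D3(BJ)/def2-SVP in the gas phase and a -41.0 kcal/mol reaction energy between the reactant and the product, each at its lowest located minimum, in electronic energy at ωB97X-D/6-311+G(d,p)//B3LYP-D3(BJ)/def2-SVP in the gas phase.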